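Which groups sit on or next to the reacting atoms can be read from the drawing: `C[c:1]1c(=O)o[cH:6][cH:9][cH:7]1.FC(F)(F)[C:5]#[CH:4]>>C[C@:1]12C(=O)O[C@H:6]([CH:9]=[CH:7]1)[C:5](C(F)(F)F)=[CH:4]2`.

The step drawn here, read from left to right, is a Diels-Alder reaction of a 2-pyrone with an alkyne.

What does each reacting atom carry? The pyrone is a six-membered ring of five carbons and one oxygen, with a carbonyl group on the ring carbon next to that oxygen. C1 bears a methyl group and is bonded to the carbonyl carbon. C6 bears a hydrogen and is bonded to the ring oxygen. In the alkyne, C4 is the terminal carbon and bears a hydrogen, and C5 bears a trifluoromethyl group.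

What is the product? It is a single bridged lactone. C1 and C6 are its bridgeheads, joined by three links of two atoms each: the carbonyl carbon with the ring oxygen, C7 with C9, and C4 with C5.

Which bonds change? Two bonds form, C1-C4 and C6-C5, and none breaks outright. C1-C7 and C9-C6, drawn double in the pyrone, each drops to a single bond. C7-C9, drawn single there, rises to a double bond. C4-C5, drawn triple in the alkyne, is drawn double in the product.

Each reaction energy is taken between the separate, relaxed molecules of the two sides; the geometries come from B3LYP-D3(BJ)/def2-SVP and stay the same at both levels; electronic energies in the gas phase are used throughout.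

From B3LYP/def2-SVP to B3LYP-D3(BJ)/def2-SVP this step's reaction energy goes from -34.3 kcal/mol to -42.6 kcal/mol: a shift of -8.3 kcal/mol.

Within the class, over 389 counted steps, the same change of level shifts the reaction energy by -9.0 kcal/mol in the median, by -10.6 kcal/mol to -7.8 kcal/mol in eight of ten; this step, one of those counted, lies inside that span.

As to a further step of the class, the estimate of the reaction energy at B3LYP-D3(BJ)/def2-SVP is the value at B3LYP/def2-SVP less 9.0 kcal/mol, with a margin of 1.6 kcal/mol, as far as that span reaches from the median; what the margin covers is the shift's spread among the counted steps, not the error of either level.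

Worked on this step, -34.3 kcal/mol less 9.0 kcal/mol makes -43.3 kcal/mol, against -42.6 kcal/mol at B3LYP-D3(BJ)/def2-SVP; the two values lie 0.7 kcal/mol apart, inside the margin.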